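The first molecule is a five-membered ring with a carbonyl group in it. In `O=C1CC[N+:1](=[CH2:5])[N-:2]1`, N2 sits right next to that carbonyl carbon, and its neighbour N1 carries the methylene end C5 by a double bond. N1 bears the formal plus charge and N2 the formal minus. In `C[C:9]#[C:4]c1ccoc1`, the triple bond runs from C9, which bears a methyl group, to C4, which bears a furan ring. Drawn as one step, the change is `O=C1CC[N+:1](=[CH2:5])[N-:2]1.C[C:9]#[C:4]c1ccoc1>>C[C:9]1=[C:4](c2ccoc2)[N:2]2C(=O)CC[N:1]2[CH2:5]1`. Two bonds form, C5-C9 and N2-C4. C5-N1 drops to a single bond, and C9-C4 goes from a triple to a double bond.

As drawn, from left to right, this step is a 1,3-dipolar cycloaddition of an azomethine imine to an alkyne.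

The forecaster reasoned that the alkyne lacked strong activation. The forecaster argued that the carbonyl group beside N2 would stabilize the dipole and so push the barrier up. The forecaster expected the reaction to run downhill since two pi bonds would give way to two sigma bonds. It reasoned that the lost delocalization across N2 would take back part of that gain.

The setting, unless another is named: electronic energy, ωB97M-V/def2-TZVP//B3LYP-D3(BJ)/def2-SVP, the gas phase, with a barrier measured from the separated molecules. The calculation puts the climb at an 11.8 kcal/mol barrier above the separated molecules, in electronic energy at ωB97M-V/def2-TZVP//B3LYP-D3(BJ)/def2-SVP in the gas phase. The blind forecast of 18.0 kcal/mol for the barrier in electronic energy above the separated molecules at ωB97M-V/def2-TZVP//B3LYP-D3(BJ)/def2-SVP in the gas phase turned out 6.2 kcal/mol too high.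

Zero-point energy comes next, with a 13.0 kcal/mol barrier above the separated molecules, in electronic energy with zero-point energy at ωB97M-V/def2-TZVP//B3LYP-D3(BJ)/def2-SVP in the gas phase. The enthalpy of activation is the heat content of the transition state minus that of the starting molecules, with vibrational and thermal terms included on top of the electronic energy. Enthalpy brings a 12.4 kcal/mol barrier above the separated molecules, in enthalpy at ωB97M-V/def2-TZVP//B3LYP-D3(BJ)/def2-SVP in the gas phase. Free energy then brings a 27.5 kcal/mol barrier above the separated molecules, in free energy (harmonic, 1 atm) at ωB97M-V/def2-TZVP//B3LYP-D3(BJ)/def2-SVP in the gas phase. Handling the low modes differently gives a 27.3 kcal/mol barrier above the separated molecules, in free energy (low modes after Grimme, 1 atm) at ωB97M-V/def2-TZVP//B3LYP-D3(BJ)/def2-SVP in the gas phase. Changing the standard state gives a 25.6 kcal/mol barrier above the separated molecules, in free energy (harmonic, 1 M) at ωB97M-V/def2-TZVP//B3LYP-D3(BJ)/def2-SVP in the gas phase. Applying both treatments leaves a 25.4 kcal/mol barrier above the separated molecules, in free energy (low modes after Grimme, 1 M) at ωB97M-V/def2-TZVP//B3LYP-D3(BJ)/def2-SVP in the gas phase.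

So far every count began at the separated molecules. The other zero is the complex that the two molecules form at the reactant end of the path. From there the climb comes to a 19.1 kcal/mol barrier above the complex of the two partners, in electronic energy at ωB97M-V/def2-TZVP//B3LYP-D3(BJ)/def2-SVP in the gas phase. In free energy, the same zero gives a 22.5 kcal/mol barrier above the complex of the two partners, in free energy (harmonic, 1 M) at ωB97M-V/def2-TZVP//B3LYP-D3(BJ)/def2-SVP in the gas phase. The two zeros can also be set side by side. Counted from the complex of the two partners the barrier in electronic energy at B3LYP-D3(BJ)/def2-SVP in the gas phase is 8.9 kcal/mol higher than counted from the separated molecules. The depth of the complex is no sharp number here: in a double-zeta basis close partners borrow each other's basis functions, and that lowers both the complex and the transition state by a few kcal/mol against the separated molecules.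

Now to where the step leads, the product `CC1=C(c2ccoc2)N2C(=O)CCN2C1`. The path ends with a reaction energy that comes to -48.6 kcal/mol between the minima at the two ends of the path, in electronic energy at ωB97M-V/def2-TZVP//B3LYP-D3(BJ)/def2-SVP in the gas phase. A second level gives a reaction energy that comes to -48.9 kcal/mol between the minima at the two ends of the path, in electronic energy at B3LYP-D3(BJ)/def2-SVP in the gas phase. Separated molecules give a reaction energy that comes to -55.9 kcal/mol between the separate, relaxed molecules of the two sides, in electronic energy at ωB97M-V/def2-TZVP//B3LYP-D3(BJ)/def2-SVP in the gas phase. The blind forecast of -55.0 kcal/mol for the reaction energy in electronic energy between the separate, relaxed molecules of the two sides at ωB97M-V/def2-TZVP//B3LYP-D3(BJ)/def2-SVP in the gas phase turned out 0.9 kcal/mol too high, which counts as a hit.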